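`CO[c:8]1[cH:5][cH:3][cH:6]c(=O)[o:4]1.FC(F)(F)[C:9]#[CH:2]>>CO[C@:8]12[CH:5]=[CH:3][C@H:6](C(=O)[O:4]1)[C:9](C(F)(F)F)=[CH:2]2`

`CO[c:8]1[cH:5][cH:3][cH:6]c(=O)[o:4]1.CS[C:9]#[CH:2]>>CO[C@:8]12[CH:5]=[CH:3][C@H:6](C(=O)[O:4]1)[C:9](SC)=[CH:2]2`

Each of the two reactions drawn here, read from left to right, is a Diels-Alder reaction of a 2-pyrone with an alkyne.

Both the trifluoromethyl member and the methylthio member start from the same pyrone, a six-membered ring that carries a methoxy group. C8 bears this methoxy group and is bonded to the ring oxygen O4, while C6 is bonded to the carbonyl carbon. The ring double bonds are C5-C8 and C6-C3, linked through C3-C5, so the diene ends at C8 and C6. The alkyne in each member has the triple bond C9-C2, with a hydrogen on C2. In both reactions two bonds form, C6-C9 and C8-C2, and no bond breaks as drawn. C5-C8 drops to a single bond, C6-C3 drops to a single bond, C3-C5 rises to a double bond, and C9-C2, a triple bond in the alkyne, stands as a double bond in the product. The one group that differs sits on C9: a trifluoromethyl group, attached through its carbon, in the trifluoromethyl member, and a methylthio group, attached through its sulfur, in the methylthio member. C9 is one end of the new bond C6-C9, so the changed group stands directly on a reacting atom. Each product is a bicyclic lactone with bridgeheads C8 and C6, joined by the bridges C5 and C3, C9 and C2, and O4 and the carbonyl carbon.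

No structure is optimised anew in the solvent model: the geometries are the gas-phase ones; which barrier is the lower is said only for gaps over 1.0 kcal/mol; either member's barrier starts from the separated molecules; every barrier below is an electronic energy at B3LYP-D3(BJ)/def2-SVP.

In the gas phase the barrier is 16.4 kcal/mol for the trifluoromethyl member and 18.1 kcal/mol for the methylthio member: the two lie 1.7 kcal/mol apart, and the trifluoromethyl member has the lower barrier.

In a conductor-like polarizable continuum model of toluene one finds a barrier of 16.8 kcal/mol for the trifluoromethyl member and of 18.9 kcal/mol for the methylthio member; the gap is 2.1 kcal/mol, and the lower barrier is the trifluoromethyl member's.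

The barriers move by +0.4 kcal/mol for the trifluoromethyl member and by +0.8 kcal/mol for the methylthio member between the gas phase and the conductor-like model of toluene; the gap between the two, counted as the methylthio member's barrier less the trifluoromethyl member's, changes from +1.7 kcal/mol to +2.1 kcal/mol, by 0.4 kcal/mol.

Among 533 counted pairs that 315 reactions of the class form, the same change of medium moves a barrier by 0.7 kcal/mol in the median and a pair's gap by 0.2 kcal/mol, sizes without sign; eight of ten gaps move by 0.5 kcal/mol or less; 344 of the pairs have a gap that is called in the gas phase: in the conductor-like model of toluene the order is kept in 320 of these, turned round in none and too close to call in 24; this pair is one of those counted.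

When a further pair of the class is taken up, what the gap is in the gas phase serves as the estimate in the conductor-like model of toluene, and 0.5 kcal/mol is what eight of ten keep within; a single barrier is another matter: its median move, 0.7 kcal/mol, is at least twice the gap's, 0.2 kcal/mol; the 0.5 kcal/mol comes from the spread of the gaps' moves and holds nothing of the error of the continuum model.

This pair's own move of the gap, 0.4 kcal/mol, lies within the 0.5 kcal/mol of eight in ten; and the order stands: the lower barrier is the trifluoromethyl member's in the gas phase and in the conductor-like model of toluene.

How often such an estimate holds was counted on some computed cases of the class; for further cases it may hold less often.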